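Look with me at this step: `C/[C:2]([C:3](=[OH+])[CH:1]=[CH2:6])=[CH:4]\c1ccccc1>>C[C:2]1=[C:3](O)[CH+:1][CH2:6][C@@H:4]1c1ccccc1`. Which bonds have to be made and broken? One bond has to be made, C6-C4, and it joins the two ends of a chain of five carbons. No bond breaks outright. C6-C1 drops to a single bond, and C2-C4 drops to a single bond. The step drawn here, read from left to right, is a Nazarov cyclisation.

What do you have on the left? You have the cation `[CH2:6]=[CH:1][C:3](=[OH+])/[C:2](C)=[CH:4]/c1ccccc1`, a ketone that carries a proton on its oxygen. The positive charge is drawn on that oxygen. The carbonyl carbon is C3, and it holds two alkene arms. Along one arm you walk from C3 to C1 and on to C6. Along the other you walk from C3 to C2 and on to C4. Read the chain in that order, C6, C1, C3, C2, C4, and you can see where the new bond goes: it links the two outer carbons.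

And on the right? There you have the cation `C[C:2]1=[C:3](O)[CH+:1][CH2:6][C@@H:4]1c1ccccc1`, a ring of five carbons: C2, C3, C1, C6 and C4. The positive charge is now drawn on carbon, at C1, and the oxygen on C3 has become a hydroxy group. The ring as drawn holds one carbon-carbon double bond, with the hydroxy group at one of its ends and the methyl group at the other.

What sits on the atoms that react? C6 is an unsubstituted methylene end, with two hydrogens. C1 carries one hydrogen. C3 carries the oxygen. C2 carries a methyl group, and it stands next to C4. C4 carries one hydrogen and a phenyl group. Look at the two carbons of the new bond, then: one is the methylene end, and the other bears the phenyl group. In the product, C4 is drawn as a stereocentre.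

A bond's progress is the share made of its change in Wiberg bond order from end to end of the path; the energies, electronic, in the gas phase, at B3LYP-D3(BJ)/def2-SVP, count from the minimum at the reactant end of the path. The barrier comes to 16.6 kcal/mol, the reaction energy to -0.3 kcal/mol. The saddle point in numbers: C6-C4 2.05 Å (bond order 0.46). There the forming bond has come 46% of its way; in its class, 48 steps computed alike, the median is 43% and eight of ten lie between 32% and 51%: this step lies inside that span. These steps split at their median reaction energy, -4.2 kcal/mol: the half with the lower reaction energies has its saddle points at a median of 36%, the other half at 48%: in this class the bonds have come less far at the saddle points of the steps with the lower reaction energies; this step is of the half with the higher reaction energies. Its class beside two others computed alike, in the order of their median reaction energies; each gives that median and the median of how far the bonds have come at the saddle points: 123 steps of the kind a 1,3-dipolar cycloaddition of an azomethine imine to an alkene: -37.4 kcal/mol, 31%; 327 steps of the kind a retro-Diels-Alder loss of dinitrogen from a 3,6-dihydropyridazine to a diene: -31.5 kcal/mol, 39%; this step's own class, 48 steps: -4.2 kcal/mol, 43%. Within 11 points of the median of this step's class: there lie eight of ten or more of its steps, and so much a next step of the class has to allow for; less far the lower that next step's reaction energy.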